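In `O=[C:3]=[CH:7]Br.C[CH:1]=[O:6]>>C[C@@H:1]1[C@@H:7](Br)[C:3](=O)[O:6]1` the bonds to be made are C7-C1 and C3-O6, while C7-C3 and C1-O6 each drops to a single bond. As drawn, from left to right, this step is a [2+2] cycloaddition of a ketene with a carbonyl compound to a beta-lactone. The ketene is bromoketene, `O=[C:3]=[CH:7]Br`. Its central carbon, C3, carries two double bonds, one to an unlabelled oxygen atom and one to C7, and it bears no substituent. The terminal carbon, C7, bears a bromine atom and a hydrogen atom. The carbonyl compound is acetaldehyde, `C[CH:1]=[O:6]`. Its carbon, C1, bears a methyl group and a hydrogen atom and is doubly bonded to O6, which has no other neighbour. The labels fix the pairing of the two molecules: C7 of the ketene joins the carbonyl carbon C1, and the central carbon C3 joins the carbonyl oxygen O6. Each molecule thus contributes one carbon atom to each new connection or one oxygen atom to the carbon-oxygen link, and each contributes one double bond to the change. The double bond from C3 to its unlabelled oxygen atom is drawn on both sides of the arrow, and the bromine atom, the methyl group and the two hydrogen atoms stay on the carbons that carried them. Neither reactant is drawn with a stereocentre. What is new in `C[C@@H:1]1[C@@H:7](Br)[C:3](=O)[O:6]1` is a four-membered ring of C1, C7, C3 and O6. C3 is now a carbonyl carbon bound to the ring oxygen O6, and C1 and C7 are now saturated and drawn as stereocentres, each with a defined configuration. Both barriers are electronic energies in the gas phase, counted from the separated molecules, on geometries from B3LYP-D3(BJ)/def2-SVP. The barrier of this step: 18.0 kcal/mol at B3LYP/def2-SVP; 13.8 kcal/mol at B3LYP-D3(BJ)/def2-SVP; the move, -4.2 kcal/mol. Among the 357 steps of its class computed alike the median move is -5.8 kcal/mol; between -7.6 kcal/mol and -4.4 kcal/mol lie eight of ten: this step lies over the upper end of that span. For a next step of this class computed alike: add the class's median to the barrier at B3LYP/def2-SVP and allow for 1.8 kcal/mol: so near the sum came to the barrier at B3LYP-D3(BJ)/def2-SVP in eight of ten or more of these steps. For this step too the sum came within the allowance: 12.2 kcal/mol, 1.6 kcal/mol from its barrier at B3LYP-D3(BJ)/def2-SVP.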